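The forecaster could see two drawn molecules, the product, and the list of bonds that change. It could not see a geometry, an energy or a charge from any calculation. The whole reaction is `CC(=O)[C:5]#[N+:9][O-:1].CC[C:3]#[CH:2]>>CC[c:3]1[c:5](C(C)=O)[n:9][o:1][cH:2]1`, and partner A is `CC(=O)[C:5]#[N+:9][O-:1]`, which bears O1, C5 and N9, and partner B is `[CH:2]#[C:3]CC`, which bears C2 and C3.

What must happen can be read off the drawing. C5-C3 forms and O1-C2 forms, so a ring closes through O1, C2, C3, C5 and N9. C5 carries an acetyl group, C3 carries an ethyl group, and C2 is the terminal carbon of the alkyne with its one hydrogen.

How high would the barrier be? The forecaster reasoned that the acetyl group would make C5 the electrophilic end of its molecule. It reasoned that the ethyl group would push the nucleophilic character of the alkyne toward C2. To the forecaster, the natural pairing would therefore join C5 to C2, and the pairing asked about would be the mismatched one. It expected this mismatch to add to the barrier, and it expected a further cost from bringing two molecules into one.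

Where would the two forming bonds stand at the saddle point? The forecaster thought that the carbon-carbon bond would usually be the shorter one in additions of this kind. It reasoned that the ethyl group on C3 would keep C5 back, while the oxygen should reach the open terminal carbon easily. The two distances were therefore expected to lie close to one another, with the carbon-carbon distance the slightly shorter.

What would the transition state look like? The forecaster pictured both new bonds as still long and the alkyne as only slightly bent. It expected an early saddle point, and it reasoned that the stabilisation of the finished ring would arrive only afterwards.

Now the calculation, beginning with the geometry. In it, the path runs in one stage, and the saddle point is marked by a single imaginary frequency of 381i cm-1. The reacting atoms form a ring of five atoms there. The optimised structure has C5-C3 at 2.26 Å at the transition state. On this distance, the forecast of 2.25 Å for C5-C3 came out 0.01 Å too short, which counts as a hit.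

The second contact is the one from oxygen to the terminal carbon. The same structure places O1-C2 at 2.39 Å. The forecast of 2.30 Å for O1-C2 came out 0.09 Å too short, which counts as a hit. For scale, the finished ring has C5-C3 at 1.44 Å at the product end of the path and O1-C2 at 1.35 Å.

How far has the bonding come at these distances? A convention is needed to say so: by bond order is meant the Wiberg bond order in the IAO basis, by charge the IAO charge, at B3LYP-D3(BJ)/def2-SVP. Counted that way, C5-C3 has covered 21% of the way to its product bond order at the transition state, and O1-C2 has covered 16% of the way to its product bond order. In the mean, the two forming bonds have made 19% of their change in bond order on average. The alkyne bond is found as C3-C2 with a bond order of 2.61. As to the place of the saddle point on the path, the blind forecast that the transition state would be early holds: the saddle point is early.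

What does it cost to reach this geometry? The energies follow one convention: barriers are counted from the separated molecules; unless something else is named they are given in free energy (harmonic, 1 M), in the gas phase, at M06-2X/def2-TZVP//B3LYP-D3(BJ)/def2-SVP. Splitting the electronic barrier into its parts, the 17.3 kcal/mol of electronic energy to distort partner A, the 6.0 kcal/mol of electronic energy to distort partner B and the electronic interaction energy of -14.7 kcal/mol between them add up to the barrier of 8.6 kcal/mol in electronic energy above the separated molecules at B3LYP-D3(BJ)/def2-SVP in the gas phase.

How do the partners exchange charge at this point? The orbital energies show that the gap from the HOMO of partner A to the LUMO of partner B at B3LYP-D3(BJ)/def2-SVP, 8.7 eV, is larger than the gap from the HOMO of partner B to the LUMO of partner A at B3LYP-D3(BJ)/def2-SVP, 5.0 eV. At the saddle point partner A has taken up 0.06 e of charge at the transition state.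

What lies beyond the saddle point? The ring closure comes with a -65.9 kcal/mol reaction energy in free energy (harmonic, 1 M) between the separate, relaxed molecules of the two sides at M06-2X/def2-TZVP//B3LYP-D3(BJ)/def2-SVP in the gas phase.

That leaves the height of the barrier itself. For this step the calculation arrives at a barrier of 26.8 kcal/mol in free energy (harmonic, 1 M) above the separated molecules at M06-2X/def2-TZVP//B3LYP-D3(BJ)/def2-SVP in the gas phase. Set against that figure, the blind forecast of 23.0 kcal/mol for the barrier in free energy (harmonic, 1 M) above the separated molecules at M06-2X/def2-TZVP//B3LYP-D3(BJ)/def2-SVP in the gas phase came out 3.8 kcal/mol too low.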